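Every bond stays in place on both sides of this step, and one drawing serves for start and end: `[N:2]1([CH2:3][CH2:5][N:1]([CH2:4][CH2:6]1)[S:7]([CH2:8]CCC)(=O)=O)[CH2:9][C@@H](Nc1ncnc2c(C)csc12)C`. We read the moving part straight off the board: C5-C3-N2-C6-C4-N1 forms a six-membered ring, with N1 and N2 facing each other across it. The step is a piperazine ring leaving its chair. On N1 we see the butylsulfonyl group, attached through S7-N1, and on N2 the side chain, attached through N2-C9, which leads by way of an amine to a fused thiophene and pyrimidine ring pair. Both energies and geometries come from a neural network potential named OrbMol v2.

The forecaster took the ring as a saturated six-membered diamine and began from the cyclohexane path, in which the chair flattens through a crest with several ring bonds pushed towards eclipsing and then drops into a twist-boat. Torsional cost looked lower than in cyclohexane, as the ring nitrogens carry no hydrogen to eclipse, even with carbon-nitrogen bonds shorter than carbon-carbon bonds. The forecaster then saw N1 as strongly flattened by its sulfonyl group, which left that end of the ring already opened and its torsions soft, and pictured the group riding along with C8 swinging away from the ring. The start seemed the less favourable chair, with C9 axial on N2 and pressed against axial hydrogens, and the twist-boat seemed to relieve those contacts, which brought both crest and end down relative to the start. The distant side chain was left to rotate passively, with at most a slight shift in a weak contact between the amine hydrogen and the lone pair on N2. The forecaster therefore set the barrier below the cyclohexane-like baseline and placed the twist-boat above the start by a smaller amount.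

Now we turn to the calculation. The scale is gas-phase electronic energy, from the starting form. We climb from the chair to a saddle point 7.4 kcal/mol above the start. The barrier comes from a single starting conformer. On the barrier the forecaster named 8.5 kcal/mol, which is 1.1 kcal/mol too high.

We follow the path on down the far side. A chair stands at the start and a twist-boat at the end. The second minimum sits 3.2 kcal/mol above the first. On the end minus the start the forecaster offered 3.5 kcal/mol, which is 0.3 kcal/mol too high. From the end we read a barrier of 4.2 kcal/mol for the way back.

Next we look at the ring and at N1. At the saddle point the ring's puckering amplitude comes to 0.56 Å; it is 0.56 Å in the chair and 0.73 Å in the twist-boat. The sum of the three bond angles at N1 is about 345° in the chair, 360° in the transition state and about 355° in the twist-boat. The group joined through S7-N1 turns as well.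

The potential aims to copy ωB97M-V with def2-TZVPD. We finish with the starting chair itself. C9 on N2 is axial in the starting chair. A chair with an axial group need not be the lower of the ring's two chairs. Other ways out of this chair, and the other chair, were not computed.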